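The substrate `c1c(cccc1)C(=C(C)C)N(C([CH2:1][Cl:6])=O)Cc1ccco1` carries Cl6 on the methylene carbon C1, and C1 is bonded to the carbonyl carbon of an amide. The amide nitrogen bears a furan ring through a methylene link and also an alkene carbon that holds a phenyl ring. The other alkene carbon holds two methyl groups. The hydroxyethanethiolate `[S-:3]CCO` has its negative charge on S3, and a two-carbon chain joins S3 to a hydroxyl group.

Which bonds change? The step as drawn is `c1cccc(C(=C(C)C)N(C([CH2:1][Cl:6])=O)Cc2ccco2)c1.[S-:3]CCO>>c1coc(c1)CN(C(=C(C)C)c1ccccc1)C([CH2:1][S:3]CCO)=O.[Cl-:6]`. C1-S3 forms and C1-Cl6 breaks.

The step is a displacement of chloride from a chloroacetamide by a thiolate.

What would one expect from these structures? The forecaster pictured sulfur attacking C1 from the rear in one concerted motion. The forecaster reasoned that the adjacent carbonyl would help spread charge at C1, and that an amide would help only moderately. The forecaster judged the thiolate a much stronger anion than chloride, so it expected an early transition state. The forecaster argued that some binding between the associated partners would be given up at the saddle point, so it expected the barrier to remain. The forecaster reasoned that entropy should change little on this climb, so it expected the free energy barrier to sit close to the electronic one.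

The forecaster expected C1-Cl6 to be only moderately stretched at an early transition state. The forecaster thought C1-S3 would stay well beyond its final length, given a large sulfur atom and an early attack.

How long are the two bonds at the transition state? The two sides of the step supply a C1-Cl6 distance of 1.81 Å in the path's first minimum and a C1-S3 distance of 1.80 Å at the product end of the path. The optimised saddle structure has a C1-S3 separation of 2.54 Å and C1-Cl6 at 2.15 Å at the saddle.

The guess of 2.52 Å for C1-S3 lay 0.02 Å too short.

The guess of 2.21 Å for C1-Cl6 was 0.06 Å too long.

How much bonding do the two atom pairs carry in that structure? Wiberg bond orders and charges stem from GFN2-xTB. The calculation finds C1-S3 with a bond order of 0.35 at the saddle point and C1-Cl6 with a bond order of 0.51.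

How large is the barrier? Gas-phase free energy (1 atm, 298 K, low modes after Grimme) is meant, measured from the complex of the two partners, unless noted.

The geometries and energies stem from the neural network potential OrbMol v2.

The climb comes out as a barrier of 8.2 kcal/mol. A single initial conformer underlies the barrier.

The blind forecast of 9.0 kcal/mol for the barrier turned out 0.8 kcal/mol too high. The potential mimics ωB97M-V in def2-TZVPD.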